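Look at what sits on the reacting atoms in `CC(C)(C)[C:7]#[N+:3][CH2-:4].N#CC[N:6]=[CH2:2]>>CC(C)(C)[C:7]1=[N:3][CH2:4][N:6](CC#N)[CH2:2]1`. A tert-butyl group stands directly on C7. C4 is a bare methylene end with the formal negative charge, and N3, between C7 and C4, carries the formal positive charge. In the other molecule C2 is also a methylene end, and N6 carries a cyanomethyl group. Partner A is `[CH2-:4][N+:3]#[C:7]C(C)(C)C`, which bears N3, C4 and C7, and partner B is `[CH2:2]=[N:6]CC#N`, which bears C2 and N6. As drawn, from left to right, this step is a 1,3-dipolar cycloaddition of a nitrile ylide to an imine. Two bonds must form, C7-C2 and C4-N6, while C2-N6 drops to a single bond and C7-N3 drops from a triple to a double bond. The product, `CC(C)(C)C1=NCN(CC#N)C1`, holds a five-membered ring.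

What has to be known? How far each new bond has come at the saddle point, which partner gives up electrons, what the bending costs, and how high the climb is.

How long are the new bonds at the saddle point? The optimised structure has 2.22 Å for C7-C2 and 2.59 Å for C4-N6 at the transition state. The path ends with C7-C2 measuring 1.53 Å at the product end of the path and C4-N6 measuring 1.48 Å. Lengths alone give no measure of progress, so bond orders have to be brought in. By bond order is meant the Wiberg bond order in the IAO basis, by charge the IAO charge, at B3LYP-D3(BJ)/def2-SVP. C7-C2 has covered 30% of the way to its product bond order at the transition state, and C4-N6 has covered 17% of the way to its product bond order. And the bonds already present in the partners? The saddle point has C2-N6 with a bond order of 1.65 and C4-N3 with a bond order of 1.53. Where on the path does this structure lie? On average the two forming bonds stand at 24% of their change in bond order, and the saddle point is early.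

Which partner gives electrons? Partner A has given up 0.23 e of charge at the transition state, and partner B has taken up 0.23 e of charge at the transition state. And the frontier orbitals? The gap from the HOMO of partner B to the LUMO of partner A at B3LYP-D3(BJ)/def2-SVP, 7.5 eV, is larger than the gap from the HOMO of partner A to the LUMO of partner B at B3LYP-D3(BJ)/def2-SVP, 4.4 eV.

Now the energies. What follows is free energy (harmonic, 1 atm) at ωB97M-V/def2-TZVP on geometries from B3LYP-D3(BJ)/def2-SVP in the gas phase, with each barrier counted from the complex of the two partners, wherever nothing else is named. What does bending each partner into shape cost? The electronic distortion energy of partner B at B3LYP-D3(BJ)/def2-SVP in the gas phase, 7.0 kcal/mol, is smaller than that of partner A, 8.6 kcal/mol. Opposite those costs stands an electronic interaction energy of -19.5 kcal/mol between the two distorted partners at the transition state at B3LYP-D3(BJ)/def2-SVP in the gas phase. How high is the climb from the complex? The calculation gives a barrier that comes to 7.7 kcal/mol in free energy (harmonic, 1 atm) above the complex of the two partners at ωB97M-V/def2-TZVP//B3LYP-D3(BJ)/def2-SVP in the gas phase. And where does the step end? The path closes with a reaction energy that comes to -57.2 kcal/mol in free energy (harmonic, 1 atm) between the minima at the two ends of the path at ωB97M-V/def2-TZVP//B3LYP-D3(BJ)/def2-SVP in the gas phase.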